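`[H]/N=[CH:5]/[CH:7](C)[C:9](N)=O`

A terminal imine group and a primary amide group sit on the same carbon, C7, in the reaction `[H]/N=[CH:5]/[CH:7](C)[C:9](N)=O>>C[CH:7]=[C:5]=N.N[CH:9]=O`. A carbon-hydrogen bond forms, a carbon-carbon bond breaks, a carbon-hydrogen bond breaks and a carbon-carbon single bond becomes a double bond: this step and the other members of its class, steps that start from one molecule, taken from two public data sets and computed anew, share this pattern of bonds. For the class it counts which bonds change and which of them share an atom, nothing else in the molecule; no member has more than 10 non-hydrogen atoms. The reactant is a small open-chain molecule with a backbone of three carbons, C5, C7 and C9, and a methyl group as a branch on C7. C5 is the imine carbon: it carries H5, and its double bond goes to a nitrogen that bears one hydrogen. C7 carries one hydrogen, the methyl group, and single bonds to C5 and C9. C9 is the amide carbon, with its carbonyl oxygen and an amino group. H5 passes from C5 to C9: C5-H5 breaks and C9-H5 forms. C7-C9 breaks, and this parts the molecule into two fragments. C7-C5 rises to a double bond. At the saddle point, C5, H5, C9 and C7 make up a ring of four atoms. The products are a ketenimine, in which C5 bears double bonds to C7 and to nitrogen, and formamide, in which C9 now bears the former H5. The two barriers told here count from the minimum at the reactant end of the path; in this class one molecule passes through the saddle point; all at B3LYP-D3(BJ)/def2-SVP in the gas phase, the geometries and harmonic frequencies too. The energy that vibrations keep at absolute zero, the zero-point energy, differs between starting point and saddle point: that difference is added to the electronic barrier. This step has an electronic barrier of 93.1 kcal/mol; with zero-point energy it stands at 88.6 kcal/mol: a correction of -4.5 kcal/mol. 270 of this class's steps give a median correction of -3.7 kcal/mol; their middle four fifths span -5.7 kcal/mol to -2.9 kcal/mol; the step told here lies inside that range. Taking 3.7 kcal/mol off the electronic barrier of each of these steps gave the one with zero-point energy to within 2.0 kcal/mol in at least four cases in five: the margin to keep. Here: 89.4 kcal/mol with the median correction, 88.6 kcal/mol by the calculation: 0.8 kcal/mol apart, inside the margin.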